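Student: How far does the barrier of this hydrogen shift differ from one level of theory to the next?

Tutor: In `CCOC(=O)[C@]1(C)CC/[C:9](=[O+:5]/[O-:2])[CH2:1]C1>>CCOC(=O)[C@]1(C)CC[C:9]([O:5][OH:2])=[CH:1]C1`, one bond has to be made and one has to be broken: H1-O2 forms and H1-C1 breaks. Read the drawing atom by atom. C1 is a ring carbon bonded to C9, C9 carries O5, and O5 carries the end oxygen O2. O5 bears the formal positive charge and O2 the formal negative one. The ring has six atoms, and another of its carbons bears a methyl group and the ester group. In the product, O2 carries the former H1, C1-C9 rises to a double bond and C9-O5 drops to a single bond.

The step drawn here, read from left to right, is a 1,4-shift of a hydrogen from the syn alkyl group of a carbonyl oxide to its end oxygen.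

The saddle point of this step and the minima on both sides were optimised at B3LYP-D3(BJ)/def2-SVP, and each other level is a single point on those geometries. Three questions are open. How high is the barrier at each level? What reaction energy does each level give? How large is the shift at each single point?

What follows is electronic energy at B3LYP-D3(BJ)/def2-SVP in the gas phase, with each barrier counted from the reactant at its lowest located minimum, wherever nothing else is named. The optimised saddle point has a barrier of 16.8 kcal/mol above the reactant at its lowest located minimum, in electronic energy at B3LYP-D3(BJ)/def2-SVP in the gas phase. The first single point gives a barrier of 16.5 kcal/mol above the reactant at its lowest located minimum, in electronic energy at ωB97M-V/def2-TZVP//B3LYP-D3(BJ)/def2-SVP in the gas phase. The second single point gives a barrier of 16.6 kcal/mol above the reactant at its lowest located minimum, in electronic energy at ωB97X-D/def2-SVP//B3LYP-D3(BJ)/def2-SVP in the gas phase.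

Now look at the two ends of the path, where the hydrogen has gone from carbon to oxygen. The optimised minima have a -18.0 kcal/mol reaction energy between the reactant and the product, each at its lowest located minimum, in electronic energy at B3LYP-D3(BJ)/def2-SVP in the gas phase. The first single point gives a -20.5 kcal/mol reaction energy between the reactant and the product, each at its lowest located minimum, in electronic energy at ωB97M-V/def2-TZVP//B3LYP-D3(BJ)/def2-SVP in the gas phase. The second single point gives a -19.2 kcal/mol reaction energy between the reactant and the product, each at its lowest located minimum, in electronic energy at ωB97X-D/def2-SVP//B3LYP-D3(BJ)/def2-SVP in the gas phase.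

That leaves your question itself, taken in the same order of levels. How large is the shift at the first single point? Set against B3LYP-D3(BJ)/def2-SVP, ωB97M-V/def2-TZVP//B3LYP-D3(BJ)/def2-SVP moves the barrier, counted from the reactant at its lowest located minimum, by 0.3 kcal/mol: the two values count as about the same; both barriers are in electronic energy in the gas phase. And at the second single point? Set against B3LYP-D3(BJ)/def2-SVP, ωB97X-D/def2-SVP//B3LYP-D3(BJ)/def2-SVP moves the barrier, counted from the reactant at its lowest located minimum, by 0.2 kcal/mol: the two values count as about the same; both barriers are in electronic energy in the gas phase.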